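A: In `C[C@:4]1([CH:2]=O)[CH:3]=[CH:1][CH:7]=[C:8]1C(=O)C(F)(F)F>>C[C:4]1=[C:8](C(=O)C(F)(F)F)[CH:7]=[CH:1][C@@H:3]1[CH:2]=O` the ring carbon C4 carries a methyl group and the formyl carbon C2, and it has no hydrogen.
B: What stands beside C4 in the ring?
A: On one side C3, which bears one hydrogen and is double-bonded to C1. On the other side C8, which bears the trifluoroacetyl group and is double-bonded to C7. The ring has five carbon atoms: C4, C3, C1, C7 and C8.
B: And on the right-hand side of the arrow?
A: C3 now bears the formyl group and its hydrogen. C4 keeps the methyl group, C8 keeps the trifluoroacetyl group, and those two carbons are joined by a double bond. C7 and C1 each bear one hydrogen on both sides of the arrow.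
B: Which bonds are at stake?
A: C2-C3 forms and C2-C4 breaks. In the drawing C4-C8 rises to a double bond, C1-C7 rises to a double bond, C3-C1 drops to a single bond and C7-C8 drops to a single bond.
B: Does the step have a name?
A: The step drawn here, read from left to right, is a [1,5]-sigmatropic shift of an acyl group around a cyclopentadiene ring.
B: C2 is the atom to watch, then, bonded to C4 on the left of the arrow and to C3 on the right. What conventions do the numbers carry?
A: Unless something else is named, an energy here is an electronic energy at B3LYP-D3(BJ)/def2-SVP in the gas phase, and a barrier is counted from the minimum at the reactant end of the path. Bond orders are Wiberg bond orders in the IAO basis.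
B: Take C2-C3 and C2-C4 near the start of the stretch. Where do they stand?
A: At 2% of the stretch of the path in which the bonds change the electronic energy at B3LYP-D3(BJ)/def2-SVP in the gas phase is 3.4 kcal/mol above the minimum at the reactant end of the path, with C2-C3 at 2.26 Å (bond order 0.08), C2-C4 at 1.58 Å (0.84).
B: Where does the transition state lie?
A: The transition state comes at 45% of the stretch of the path in which the bonds change.
B: How high is it?
A: The calculation gives a barrier in electronic energy above the minimum at the reactant end of the path at B3LYP-D3(BJ)/def2-SVP in the gas phase that comes to 14.4 kcal/mol. Beside it stands a barrier in electronic energy above the minimum at the reactant end of the path at ωB97M-V/def2-TZVP//B3LYP-D3(BJ)/def2-SVP in the gas phase that comes to 14.6 kcal/mol.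
B: How far have the bond changes come at that saddle point?
A: Judged by how far the bond changes have come at the transition state, 52% on average (under 40% early, over 60% late), the transition state is central; the per cent of the stretch says where it lies on the way, which is another measure. Along the path the bonds change in one stage.
B: What are C2-C3 and C2-C4 at the transition state?
A: At 45% of the stretch of the path in which the bonds change the electronic energy at B3LYP-D3(BJ)/def2-SVP in the gas phase is 14.4 kcal/mol above the minimum at the reactant end of the path, with C2-C3 at 1.90 Å (bond order 0.43), C2-C4 at 1.93 Å (0.39). At 45% of that stretch the path is not yet at its end: the energy there lies 12.9 kcal/mol above the minimum at the product end of the path. The step comes out with a 1.5 kcal/mol reaction energy in electronic energy between the minima at the two ends of the path at B3LYP-D3(BJ)/def2-SVP in the gas phase.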